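`C[Si](C)(C)C[C@@H:7]1[CH:1]=[CH:5][CH2:2][O:9][S@@:4]1=O`

Take the bonds C7-S4 and C2-O9 and find them in the reaction as drawn: `C[Si](C)(C)C[C@@H:7]1[CH:1]=[CH:5][CH2:2][O:9][S@@:4]1=O>>C[Si](C)(C)C/[CH:7]=[CH:1]/[CH:5]=[CH2:2].O=[S:4]=[O:9]`. As drawn, from left to right, this step is a retro-hetero-Diels-Alder loss of sulfur dioxide from a sultine to a diene.

What do you have on the left? A sultine, a ring of six atoms running C7, C1, C5, C2, O9, S4, with the bond from S4 back to C7 closing it. The ring's one double bond joins C1 and C5, and S4 carries a second oxygen, doubly bonded and outside the ring. What do you have on the right? Two molecules: an open-chain diene with the carbon row C7, C1, C5, C2, and sulfur dioxide, in which S4 holds O9 and that second oxygen. Which bonds are gone on the product side? C7-S4 and C2-O9 both break. What is new? C7-C1 rises to a double bond, C5-C2 rises to a double bond, O9-S4 rises to a double bond, and C1-C5 drops to a single bond. And what sits at the reacting atoms? C7 bears one hydrogen and a trimethylsilylmethyl group, while C2 is a methylene that becomes the diene's terminal carbon. The double bond between C7 and C1 is drawn trans. C7 and S4 are drawn as stereocentres on the left, and the right side has none.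

Reaction energies are differences between the separate, relaxed molecules of the two sides; the comparison is of electronic energies in the gas phase; only the level of the energy changes: the geometries are those of B3LYP-D3(BJ)/def2-SVP. This step's reaction energy reads 4.4 kcal/mol at B3LYP/def2-SVP and 13.8 kcal/mol at B3LYP-D3(BJ)/def2-SVP, a shift of +9.4 kcal/mol. In this class, with 326 steps counted, the shift has a median of +7.7 kcal/mol, eight of ten from +6.0 kcal/mol to +8.9 kcal/mol; among those counted, this step lies over that span. With a further step of this class in hand, its reaction energy at B3LYP/def2-SVP plus 7.7 kcal/mol stands for the one at B3LYP-D3(BJ)/def2-SVP, give or take 1.7 kcal/mol, as far as that span reaches from the median; it is the shift's spread that the margin measures: how near either level comes to the true value is another matter. Worked on this step, 4.4 kcal/mol plus 7.7 kcal/mol makes 12.1 kcal/mol; the value computed at B3LYP-D3(BJ)/def2-SVP is 13.8 kcal/mol; the difference, 1.7 kcal/mol, is inside the margin; a step beyond the span's end nearer the median can still lie inside the margin, which is the span's longer side. A basis as small as def2-SVP describes oxidised sulfur poorly. On the same geometries the more reliable ωB97M-V/def2-TZVP gives this step a reaction energy of +6.8 kcal/mol.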